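`CC[c:9]1o[cH:8][cH:2][cH:4]1.C1COC([CH:3]=[O:6])O1`

Six atoms make up the ring in which the bonds change at the saddle point of this step: C9, C4, C2, C8, C3 and O6, in the reaction `CC[c:9]1o[cH:8][cH:2][cH:4]1.C1COC([CH:3]=[O:6])O1>>CC[C@:9]12O[C@H:8]([CH:2]=[CH:4]1)[C@H:3](C1OCCO1)[O:6]2`. The shape of the transition state is endo.

What does each molecule bring to that ring? The five-membered ring on the left holds one oxygen. C9, which carries the ethyl group, and C8 are the two carbons bonded to that oxygen, and C2 and C4 complete the ring. C8-C2 and C4-C9 are drawn double. The second molecule brings C3 and O6, the carbon-oxygen double bond of an aldehyde group, and C3 is joined to a second five-membered ring, one with two oxygens.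

Which bonds change between the two sides? Two bonds form, C8-C3 and C9-O6. C3-O6 drops to a single bond. C8-C2 drops to a single bond, C4-C9 drops to a single bond, and C2-C4 rises to a double bond. In the product, three bridges link C8 and C9: the ring oxygen, C2-C4 and C3-O6. The step drawn here, read from left to right, is a hetero-Diels-Alder reaction of a diene with a heterodienophile.

Where were the structures found? The saddle point and the minima on both sides were optimised at B3LYP-D3(BJ)/def2-SVP, and every other level here is a single point on those structures. Two questions remain open: how high is the barrier at each level, and how far does each single point stand from the geometry's own level?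

How high is the barrier? Unless something else is named, barriers are counted from the separated molecules and given in electronic energy, in the gas phase, at B3LYP-D3(BJ)/def2-SVP. The calculation gives a barrier of 12.7 kcal/mol above the separated molecules, in electronic energy at B3LYP-D3(BJ)/def2-SVP in the gas phase. A first single point yields a barrier of 12.8 kcal/mol above the separated molecules, in electronic energy at M06-2X/6-31G(d)//B3LYP-D3(BJ)/def2-SVP in the gas phase. The second shows a barrier of 17.2 kcal/mol above the separated molecules, in electronic energy at M06-2X/def2-TZVP//B3LYP-D3(BJ)/def2-SVP in the gas phase. The third returns a barrier of 13.1 kcal/mol above the separated molecules, in electronic energy at PBE0-D3(BJ)/def2-TZVP//B3LYP-D3(BJ)/def2-SVP in the gas phase.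

What separates the two sides in energy? On the optimised structures the step carries a -1.5 kcal/mol reaction energy between the separate, relaxed molecules of the two sides, in electronic energy at B3LYP-D3(BJ)/def2-SVP in the gas phase. The first single point assigns it a -8.4 kcal/mol reaction energy between the separate, relaxed molecules of the two sides, in electronic energy at M06-2X/6-31G(d)//B3LYP-D3(BJ)/def2-SVP in the gas phase. The second assigns it a -2.5 kcal/mol reaction energy between the separate, relaxed molecules of the two sides, in electronic energy at M06-2X/def2-TZVP//B3LYP-D3(BJ)/def2-SVP in the gas phase. The third assigns it a -4.1 kcal/mol reaction energy between the separate, relaxed molecules of the two sides, in electronic energy at PBE0-D3(BJ)/def2-TZVP//B3LYP-D3(BJ)/def2-SVP in the gas phase.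

How far, then, does each single point stand from the barrier at the geometry's own level? Taking the levels in the same order, with B3LYP-D3(BJ)/def2-SVP as the reference, M06-2X/6-31G(d)//B3LYP-D3(BJ)/def2-SVP moves the barrier, counted from the separated molecules, by no more than 0.1 kcal/mol, in electronic energy in the gas phase: the two values count as about the same. Next, with B3LYP-D3(BJ)/def2-SVP as the reference, M06-2X/def2-TZVP//B3LYP-D3(BJ)/def2-SVP gives a barrier, counted from the separated molecules, that is 4.5 kcal/mol higher, in electronic energy in the gas phase. For the third, with B3LYP-D3(BJ)/def2-SVP as the reference, PBE0-D3(BJ)/def2-TZVP//B3LYP-D3(BJ)/def2-SVP moves the barrier, counted from the separated molecules, by no more than 0.4 kcal/mol, in electronic energy in the gas phase: the two values count as about the same.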